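Let us begin at the reactant end of the path, before any bond has started to change. Here is the step as drawn, with labels on the reacting atoms: `C[C:6](C)([CH2:9][CH:2]=[CH2:8])[CH:7]=[CH2:1]>>C[C:6](C)=[CH:7][CH2:1][CH2:8][CH:2]=[CH2:9]`. The step drawn here, read from left to right, is a Cope rearrangement.

What do you have on the left? The reactant is `[CH2:8]=[CH:2][CH2:9][C:6](C)(C)[CH:7]=[CH2:1]`, an open chain of six carbon atoms that runs C1, C7, C6, C9, C2, C8. It has a double bond at each end, C7-C1 at one end and C8-C2 at the other, and three single bonds between them. And on the right? The product is `[CH2:9]=[CH:2][CH2:8][CH2:1][CH:7]=[C:6](C)C`, again an open chain with two double bonds, but its atoms now run C6, C7, C1, C8, C2, C9, and its double bonds are C6-C7 and C2-C9. One molecule goes in and one molecule comes out.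

Which bonds must change? Take them one at a time. C8-C1 forms: this new bond joins two atoms that are the far ends of the chain in the reactant. C9-C6 breaks: this bond lies in the middle of the chain in the reactant. That makes one bond formed and one bond broken. The other four bonds change in order. C8-C2 drops to a single bond, and C7-C1 drops to a single bond. C2-C9 rises to a double bond, and C6-C7 rises to a double bond. C2 and C7 each stand in a double bond on both sides of the arrow, with a new partner on the right. At the saddle point, the reacting atoms form a ring of six atoms, in a chair.

What sits on those six atoms? C6 carries two methyl groups and no hydrogen, on both sides of the arrow. C7 and C2 each carry one hydrogen, and C1, C8 and C9 are methylene carbons. So the breaking bond C9-C6 has the carbon with the two methyl groups at one end and a methylene carbon at the other, whereas the forming bond C8-C1 joins two methylene carbons. In the product, the two methyl groups stand on C6, at one end of the double bond C6-C7, and C9 is a methylene end.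

Counted from the minimum at the reactant end of the path, the energies are electronic, at B3LYP-D3(BJ)/def2-SVP in the gas phase; how far a bond has come is measured by the share made of its change in Wiberg bond order from end to end of the path. The step has a barrier of 30.3 kcal/mol and a reaction energy of -4.2 kcal/mol. At the saddle point C8-C1 measures 2.13 Å (bond order 0.44) and C9-C6 measures 2.12 Å (bond order 0.44). There the two forming and breaking bonds have come 49% of their way on the mean; in its class, 509 steps computed alike, the median is 49% and eight of ten lie between 47% and 53%: this step lies inside that span. Halved at the median of their reaction energies, -2.0 kcal/mol, these steps show a median of 48% at the saddle points of the half with the lower reaction energies and of 50% in the other half: in this class the bonds have come less far at the saddle points of the steps with the lower reaction energies; this step is of the half with the lower reaction energies. From class to class: of the 87 classes computed alike, the third whose median reaction energies are the most downhill (-107.9 kcal/mol to -31.5 kcal/mol) has its classes' saddle points at a median of 27%, the middle third 39%, the third at the uphill end (-9.5 kcal/mol to +39.7 kcal/mol) 51%; this step's class, at -2.0 kcal/mol, is of the last third; for related steps textbooks know this direction, the more downhill the earlier the saddle point, as the Hammond postulate. Eight of ten or more of the steps of this step's class keep within 4 points of its median; allow for as much on a next step of the class; less far the lower that next step's reaction energy. On the same geometries the more reliable ωB97M-V/def2-TZVP gives this step a barrier of 37.3 kcal/mol.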